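Let us put the drawing on the board: `CC/[C:4](=[CH:9]\C)[O:8][B:5](C)C.[CH2:2]=[O:1]>>CC[C:4]([C@H:9](C)[CH2:2][O:1][B:5](C)C)=[O:8]`. On seeing it, the forecaster pictured three bonding changes coupled in one ring. It thought this ring would keep charge separation small and make the step low in energy.

As drawn, from left to right, this step is an aldol addition of a boron enolate to an aldehyde over a ring of six in which boron passes from the enolate's oxygen to the aldehyde's.

Partner A is `C/[CH:9]=[C:4](\CC)[O:8][B:5](C)C`, which bears C4, B5, O8 and C9, and partner B is `[CH2:2]=[O:1]`, which bears O1 and C2.

We read the drawing atom by atom. C4 carries the ethyl group and O8, C9 carries a methyl group, and B5 carries two methyl groups. Walking round the atoms that change partners, we pass C9, C4, O8, B5, O1 and C2, and from C2 we come back to C9. Two bonds must form, C9-C2 and B5-O1, and O8-B5 must break. On the drawing, C4-O8 rises to a double bond, while C9-C4 and O1-C2 each drop to a single bond.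

The forecaster judged the dimethylboron group compact and strongly electrophilic, and it expected boron to take up O1 readily. It reasoned that a new carbon-carbon bond and a ketone carbonyl should make the step strongly downhill. For such a step with a well-organized ring, the forecaster expected an early transition state. C9-C2 should still be long at that point. Boron should already bridge both oxygens, and O8-B5 should be stretched only modestly from its enolate value. The forecaster reasoned that complexation at boron would partly offset the entropy loss and the bond-forming cost, and it expected that to keep the barrier from the separated molecules down.

Now we turn to the optimised structure. The saddle point has a single imaginary frequency of 107i cm-1, and the six atoms of the reacting ring lie in a chair.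

We start with the carbon-carbon contact, where the calculation has C9-C2 at 2.71 Å at the transition state. The forecast of 2.20 Å for C9-C2 was 0.51 Å too short. At the other end of the path stands C9-C2 at 1.53 Å at the product end of the path.

Boron comes next. The bond it leaves starts from O8-B5 at 1.38 Å at the reactant end of the path and reaches O8-B5 at 1.46 Å at the transition state. The forecast of 1.52 Å for O8-B5 was 0.06 Å too long, which counts as a hit. The bond to the other oxygen shows B5-O1 at 1.72 Å, and the path ends with B5-O1 at 1.37 Å at the product end of the path. Side by side on the board, B5-O1 at the transition state, 1.72 Å, is longer than O8-B5, 1.46 Å.

For the state of each bond we now take up a second measure: the bond orders are of Wiberg's kind, in the IAO basis and the charges are IAO charges, at B3LYP-D3(BJ)/def2-SVP. At the saddle point we read a bond order of 0.12 for C9-C2 at the transition state, a bond order of 0.52 for B5-O1 and a bond order of 0.89 for O8-B5. Along the enolate we find a bond order of 1.64 for C9-C4 and a bond order of 1.13 for C4-O8, and in the aldehyde there is a bond order of 1.70 for O1-C2.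

How far has each bond come? C9-C2 stands at 12% of its change in bond order, while B5-O1 stands at 41% of its change in bond order. O8-B5 stands at 24% of its change in bond order. Across the ring, the three forming and breaking bonds have made 26% of their change in bond order on average. The blind forecast that the transition state would be early holds: the transition state is early.

What moves in the saddle-point motion itself? In the imaginary mode, C9-C2 makes up 64% of the stretching of the three forming and breaking bonds in the imaginary mode, and B5-O1 makes up 34% of the stretching of the three forming and breaking bonds in the imaginary mode. The remaining bond of the three is small on the board: O8-B5 makes up 2% of the stretching of the three forming and breaking bonds in the imaginary mode.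

Which way does charge go between the partners? Partner B has given up 0.18 e of charge at the transition state, and partner A has taken up 0.18 e of charge at the transition state. At the oxygen of the aldehyde we see O1 with a charge of -0.34 e at the reactant end of the path and O1 with a charge of -0.25 e at the transition state. For boron the pair is B5 with a charge of 0.42 e at the reactant end of the path and B5 with a charge of 0.36 e at the transition state. On the frontier orbitals, the gap from the HOMO of partner B to the LUMO of partner A at B3LYP-D3(BJ)/def2-SVP, 7.8 eV, is larger than the gap from the HOMO of partner A to the LUMO of partner B at B3LYP-D3(BJ)/def2-SVP, 5.0 eV.

Now the energies. What follows is enthalpy at ωB97M-V/def2-TZVP on geometries from B3LYP-D3(BJ)/def2-SVP in the gas phase wherever nothing else is named, with each barrier counted from the separated molecules.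

The computed structure costs 21.7 kcal/mol of electronic energy to distort partner A into its transition-state shape at B3LYP-D3(BJ)/def2-SVP in the gas phase. Beside that stands 1.6 kcal/mol of electronic energy to distort partner B into its transition-state shape at B3LYP-D3(BJ)/def2-SVP in the gas phase. Across the ring we then have an electronic interaction energy of -24.9 kcal/mol between the two distorted partners at the transition state at B3LYP-D3(BJ)/def2-SVP in the gas phase.

Over the whole step there is a -32.9 kcal/mol reaction energy in enthalpy between the separate, relaxed molecules of the two sides at ωB97M-V/def2-TZVP//B3LYP-D3(BJ)/def2-SVP in the gas phase.

The calculation puts the climb at a 3.4 kcal/mol barrier in enthalpy above the separated molecules at ωB97M-V/def2-TZVP//B3LYP-D3(BJ)/def2-SVP in the gas phase. The blind forecast of 8.0 kcal/mol for the barrier in enthalpy above the separated molecules at ωB97M-V/def2-TZVP//B3LYP-D3(BJ)/def2-SVP in the gas phase was 4.6 kcal/mol too high.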